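Here is the step, `C[C:6](=[CH2:2])[CH2:3][O:9][C:7](C)=[S:1]>>C[C:6]([CH2:2][S:1][C:7](C)=[O:9])=[CH2:3]`: you have to make S1-C2 and you have to break O9-C3. The step drawn here, read from left to right, is a [3,3] rearrangement of an O-allylic thiono compound to the S-allylic thiolo compound, drawn as one step. Look at what else the drawing demands of you. C7-O9 rises to a double bond and S1-C7 drops to a single bond. On the other side of the ring, C3-C6 rises to a double bond and C6-C2 drops to a single bond. Count the atoms involved and you find S1, C7, O9, C3, C6 and C2. At the transition state these six reacting atoms form a ring, and its shape is a chair.

So how high is the barrier? And when you say "the barrier", which number do you mean? Which kind of energy, which method, which medium? Let's fix a convention to start from: energies are given in electronic energy at ωB97M-V/def2-TZVP//B3LYP-D3(BJ)/def2-SVP in the gas phase and a barrier is counted from the reactant at its lowest located minimum, unless something else is named. For this saddle point the calculation gives a 34.9 kcal/mol barrier at ωB97M-V/def2-TZVP//B3LYP-D3(BJ)/def2-SVP in the gas phase, in electronic energy, above the reactant at its lowest located minimum.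

Now walk along the kinds of energy, one at a time. Next on the ladder comes a 33.1 kcal/mol barrier at ωB97M-V/def2-TZVP//B3LYP-D3(BJ)/def2-SVP in the gas phase, in electronic energy with zero-point energy, above the reactant at its lowest located minimum. Then you meet a 33.0 kcal/mol barrier at ωB97M-V/def2-TZVP//B3LYP-D3(BJ)/def2-SVP in the gas phase, in enthalpy, above the reactant at its lowest located minimum. And what about free energy? Here you reach a 33.8 kcal/mol barrier at ωB97M-V/def2-TZVP//B3LYP-D3(BJ)/def2-SVP in the gas phase, in free energy (harmonic, 1 atm), above the reactant at its lowest located minimum. Give the low modes their own treatment, and you have a 33.5 kcal/mol barrier at ωB97M-V/def2-TZVP//B3LYP-D3(BJ)/def2-SVP in the gas phase, in free energy (low modes after Grimme, 1 atm), above the reactant at its lowest located minimum.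

What is a standard state? It is the reference pressure or concentration at which every species is taken to stand when its free energy is quoted, and for a dissolved species it is a concentration. With that choice changed, you get a 33.8 kcal/mol barrier at ωB97M-V/def2-TZVP//B3LYP-D3(BJ)/def2-SVP in the gas phase, in free energy (harmonic, 1 M), above the reactant at its lowest located minimum. The low-mode treatment then comes to a 33.5 kcal/mol barrier at ωB97M-V/def2-TZVP//B3LYP-D3(BJ)/def2-SVP in the gas phase, in free energy (low modes after Grimme, 1 M), above the reactant at its lowest located minimum.

What happens when you change the method? Level after level on the same structures (the saddle point and the minima on both sides, from B3LYP-D3(BJ)/def2-SVP), the barrier in electronic energy above the reactant at its lowest located minimum in the gas phase reads 29.8 kcal/mol at B3LYP-D3(BJ)/def2-SVP, 28.4 kcal/mol at B3LYP-D3(BJ)/def2-TZVP, 33.0 kcal/mol at PBE0-D3(BJ)/def2-SVP, 34.2 kcal/mol at ωB97X-D/6-311+G(d,p) and 34.9 kcal/mol at ωB97M-V/def2-TZVP. How far does each change move the number from the level of the geometry? In electronic energy in the gas phase, the change from B3LYP-D3(BJ)/def2-SVP to B3LYP-D3(BJ)/def2-TZVP//B3LYP-D3(BJ)/def2-SVP lowers the barrier, counted from the reactant at its lowest located minimum, by 1.4 kcal/mol. Next, in electronic energy in the gas phase, the change from B3LYP-D3(BJ)/def2-SVP to PBE0-D3(BJ)/def2-SVP//B3LYP-D3(BJ)/def2-SVP raises the barrier, counted from the reactant at its lowest located minimum, by 3.2 kcal/mol. And then, in electronic energy in the gas phase, the change from B3LYP-D3(BJ)/def2-SVP to ωB97X-D/6-311+G(d,p)//B3LYP-D3(BJ)/def2-SVP raises the barrier, counted from the reactant at its lowest located minimum, by 4.4 kcal/mol.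

Last, what about the surroundings of the molecule? Going from the gas phase to a conductor-like polarizable continuum model of acetonitrile at B3LYP-D3(BJ)/def2-SVP, in electronic energy, lowers the barrier, counted from the reactant at its lowest located minimum, by 2.2 kcal/mol. Next, going from the gas phase to the SMD (solvation model based on density) continuum model of acetonitrile at B3LYP-D3(BJ)/def2-SVP, in electronic energy, lowers the barrier, counted from the reactant at its lowest located minimum, by 1.9 kcal/mol. Now change the solvent: going from the gas phase to a conductor-like polarizable continuum model of toluene at B3LYP-D3(BJ)/def2-SVP, in electronic energy, lowers the barrier, counted from the reactant at its lowest located minimum, by 1.1 kcal/mol. With its second model, going from the gas phase to the SMD (solvation model based on density) continuum model of toluene at B3LYP-D3(BJ)/def2-SVP, in electronic energy, moves the barrier, counted from the reactant at its lowest located minimum, by 0.8 kcal/mol: the two values count as about the same.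

And where does the step lead? The step has a reaction energy of -12.4 kcal/mol at B3LYP-D3(BJ)/def2-SVP in the gas phase, in electronic energy, between the minima at the two ends of the path. The path shows a reaction energy of -13.7 kcal/mol at ωB97M-V/def2-TZVP//B3LYP-D3(BJ)/def2-SVP in the gas phase, in electronic energy, between the minima at the two ends of the path.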